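Start with what sits on the reacting atoms in `C[NH:9]O.O=[C:8](O)[CH3:7]>>C[N:9](O)[C:8](=O)O.[CH4:7]`: on the left, N9 of methylhydroxylamine carries a methyl group, a hydroxyl group and a single hydrogen, H9, while C8 of acetic acid carries a doubly bonded oxygen, a hydroxyl group and the methyl carbon C7, which has three hydrogens of its own. In this step a carbon-hydrogen bond forms, a carbon-nitrogen bond forms, a carbon-carbon bond breaks and a hydrogen-nitrogen bond breaks; the steps of its class, steps that start from two molecules, taken from a public data set and computed anew, all share this pattern of bonds between the same elements. Membership goes by the changing bonds and by which of them share an atom, not by what else the molecules bear; the largest member has 10 non-hydrogen atoms. Neither starting molecule contains a ring. Four bonds change in this step. N9-H9 breaks and H9-C7 forms, which carries H9 from the nitrogen across to the methyl carbon. C7-C8 breaks and N9-C8 forms, which puts the nitrogen on the carboxyl carbon where the methyl carbon stood. At the saddle point N9, H9, C7 and C8 form a ring of four atoms. The new bond N9-C8 gives `C[N:9](O)[C:8](=O)O`, in which N9 bears the methyl group, the hydroxyl group and C8, with no hydrogen left, and C8 bears N9, the doubly bonded oxygen and the hydroxyl group. The new bond H9-C7 gives methane, `[CH4:7]`, with C7 bearing four hydrogens. Measured from the separated molecules, the two barriers share one level, B3LYP-D3(BJ)/def2-SVP in the gas phase, which also gave geometries and harmonic frequencies; in this class two molecules meet at the saddle point. No vibration is ever at rest; what all of them keep at absolute zero is the zero-point energy, and its change enters the barrier. -2.7 kcal/mol: that is the correction of this step, whose barrier is 64.4 kcal/mol in electronic energy and 61.7 kcal/mol with zero-point energy. Counted over 88 of the class's steps, the correction has a median of -1.9 kcal/mol; the middle four fifths reach from -2.9 kcal/mol to -0.5 kcal/mol; the step told here lies inside that range. The rule to carry over: electronic barrier less 1.9 kcal/mol gives the barrier with zero-point energy, within 1.4 kcal/mol for at least four in five counted steps. Applied here the rule yields 62.5 kcal/mol, the calculation 61.7 kcal/mol; that leaves 0.8 kcal/mol, which is inside the margin. B3LYP-D3(BJ)/def2-SVP puts this step's electronic barrier too low: on the same geometries ωB97M-V/def2-TZVP gives 71.7 kcal/mol.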